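Question: in the step `CC[C:3](C)=[C:8]=O.FC(F)[CH:4]=[O:6]>>CC[C@@:3]1(C)[C:8](=O)[O:6][C@H:4]1C(F)F`, how high is the barrier, how long are the two forming bonds at the transition state, and where does that transition state stand on the path?

The forecaster reasoned that the ethyl and methyl groups on C3 would push density into that carbon and make it the nucleophilic end of the ketene. As drawn, from left to right, this step is a [2+2] cycloaddition of a ketene with a carbonyl compound to a beta-lactone. Partner A is `CC[C:3](C)=[C:8]=O`, which bears C3 and C8, and partner B is `[O:6]=[CH:4]C(F)F`, which bears C4 and O6. In the drawing, C3 carries the ethyl and methyl groups and is double-bonded to C8, and C8 is double-bonded to its own oxygen. C4 carries a hydrogen and the difluoromethyl group and is double-bonded to O6. Two bonds form, C3-C4 and C8-O6. The product holds a four-membered ring. In it C3-C8 drops to a single bond and C4-O6 drops to a single bond.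

The forecaster argued that the difluoromethyl group would draw density from C4 and leave that carbon unusually electrophilic. It reasoned that C8 should be the electrophilic site of partner A and that O6 should close onto that carbon. The pairing of C3 with C4 should give the shorter forming bond at the transition state, with C8-O6 the longer one. The forecaster expected a real cost for the climb because partner A would have to bend and a four-membered ring would have to form. It reasoned that the two alkyl groups and the difluoromethyl group should lower that cost. The forecaster judged that the alkyl groups at the new quaternary centre should give back part of that gain. It concluded that these effects would fix one figure for the barrier above the complex. The forecaster pictured one forming bond advanced, the other partly formed and partner A strongly bent. It concluded that the transition state would be central between complex and product.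

Now the geometry of the saddle point. The computed structure has C3-C4 measuring 1.97 Å at the transition state. The forecast of 2.05 Å for C3-C4 was 0.08 Å too long, which counts as a hit. The carbon-oxygen contact comes with C8-O6 measuring 2.18 Å. The forecast of 2.20 Å for C8-O6 was 0.02 Å too long, which counts as a hit. The finished ring has C3-C4 measuring 1.55 Å at the product end of the path and C8-O6 measuring 1.37 Å.

Next comes the energy of the climb, and here unless something else is named, an energy here is an electronic energy at ωB97M-V/def2-TZVP on geometries from B3LYP-D3(BJ)/def2-SVP in the gas phase, and a barrier is counted from the complex of the two partners. The frontier orbitals of the two molecules give the starting point. Partner A has the HOMO of partner A at -5.9 eV at B3LYP-D3(BJ)/def2-SVP and the LUMO of partner A at -0.8 eV at B3LYP-D3(BJ)/def2-SVP. Partner B has the HOMO of partner B at -7.9 eV at B3LYP-D3(BJ)/def2-SVP and the LUMO of partner B at -1.9 eV at B3LYP-D3(BJ)/def2-SVP. The gap from the HOMO of partner A to the LUMO of partner B at B3LYP-D3(BJ)/def2-SVP, 4.0 eV, is smaller than the gap from the HOMO of partner B to the LUMO of partner A at B3LYP-D3(BJ)/def2-SVP, 7.1 eV. Bending the two molecules into their shapes at the saddle point has its price: the electronic distortion energy of partner A at B3LYP-D3(BJ)/def2-SVP in the gas phase, 15.8 kcal/mol, is larger than that of partner B, 13.5 kcal/mol. Against that price stands an electronic interaction energy of -10.9 kcal/mol between the two distorted partners at the transition state at B3LYP-D3(BJ)/def2-SVP in the gas phase. Counted from the separated molecules, the calculation has a barrier of 18.3 kcal/mol in electronic energy above the separated molecules at B3LYP-D3(BJ)/def2-SVP in the gas phase. Counted from the complex, the step needs a barrier of 24.7 kcal/mol in electronic energy above the complex of the two partners at ωB97M-V/def2-TZVP//B3LYP-D3(BJ)/def2-SVP in the gas phase. The blind forecast of 27.0 kcal/mol for the barrier in electronic energy above the complex of the two partners at ωB97M-V/def2-TZVP//B3LYP-D3(BJ)/def2-SVP in the gas phase was 2.3 kcal/mol too high. The step as a whole comes to a -36.2 kcal/mol reaction energy in electronic energy between the minima at the two ends of the path at ωB97M-V/def2-TZVP//B3LYP-D3(BJ)/def2-SVP in the gas phase.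

There remains the position of the transition state, and for that question the charges are IAO charges and the bond orders are of Wiberg's kind, in the IAO basis, at B3LYP-D3(BJ)/def2-SVP. Across the climb, C3 goes from C3 with a charge of -0.18 e at the reactant end of the path to C3 with a charge of -0.09 e at the transition state. Its neighbour goes from C8 with a charge of 0.40 e at the reactant end of the path to C8 with a charge of 0.51 e at the transition state. On the other molecule, the carbonyl carbon goes from C4 with a charge of 0.23 e at the reactant end of the path to C4 with a charge of 0.18 e at the transition state, and the oxygen goes from O6 with a charge of -0.36 e at the reactant end of the path to O6 with a charge of -0.55 e at the transition state. The forming bonds appear at the saddle point as C3-C4 with a bond order of 0.46 and C8-O6 with a bond order of 0.22. The two drawn double bonds of the ring atoms appear as C3-C8 with a bond order of 1.26 and C4-O6 with a bond order of 1.39. C3-C4 has covered 47% of the way to its product bond order, and C8-O6 has covered 20% of the way to its product bond order. On average the two forming bonds stand at 33% of their change in bond order. The pair of forming bonds has a synchronicity of 0.60 at the transition state. The path has a single stage. The blind forecast that the transition state would be central does not hold: the transition state is early.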